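In `C[CH2:6]/[CH:9]=[N:8]\[NH:4]O>>C[CH3:6].O[N:4]=[N+:8]=[CH-:9]`, C6-H4 has to be made, while C6-C9 and N4-H4 have to be broken. A class here gathers steps in which the same bonds change; in this step a carbon-hydrogen bond forms, a carbon-carbon bond breaks, a hydrogen-nitrogen bond breaks and a nitrogen-nitrogen single bond becomes a double bond; its fellow members are steps that start from one molecule, from a public data set, recomputed here. For the class it counts which bonds change and which of them share an atom, nothing else in the molecule; no member has more than 10 non-hydrogen atoms.

The starting molecule is an open chain of six non-hydrogen atoms. A methyl group sits on C6, a methylene carbon, and a single bond joins C6 to C9. C9 carries one hydrogen and a double bond to N8. N8 bears no hydrogen and is joined by a single bond to N4, which carries H4 and a hydroxyl group. The drawing puts C6 and N4 cis across the double bond between C9 and N8. H4 starts on N4 and ends on C6, and in the reactant these two atoms are linked only through C9 and N8.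

The step turns one molecule into two. C6-C9 breaks, and C6-H4 forms on the same carbon, giving ethane, in which C6 bears three hydrogens and the methyl group. N4-H4 breaks in the same step, and N4-N8 rises to a double bond. In the second product, N4 bears the hydroxyl group and that double bond; N8, with double bonds to N4 and C9, has a formal positive charge; C9, with its one hydrogen and its double bond to N8, has a formal negative charge.

In this class one molecule passes through the saddle point; its barriers here are measured from the minimum at the reactant end of the path, at B3LYP-D3(BJ)/def2-SVP, on that level's own geometries and harmonic frequencies, the gas ideal at 1 atm, 298.15 K. A Gibbs free energy of activation adds to the electronic barrier the changes in zero-point energy, thermal enthalpy and, times minus the temperature, entropy. A correction of -5.8 kcal/mol leads from this step's barrier of 80.1 kcal/mol in electronic energy to 74.3 kcal/mol in free energy. A lone molecule gives up neither its translation nor much of its rotation on the way up, so the entropy term stays small: -0.3 kcal/mol. -5.5 kcal/mol is the median correction over 51 of the class's steps, and -6.5 kcal/mol to -4.6 kcal/mol holds four in five of them; the step told here lies inside that range. To estimate a further step of this class, take 5.5 kcal/mol off its electronic barrier and expect to be within 1.0 kcal/mol, as for at least four in five counted steps. 80.1 kcal/mol less 5.5 kcal/mol leaves 74.6 kcal/mol; computed: 74.3 kcal/mol; the gap, 0.3 kcal/mol, lies inside the margin.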